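How high is the barrier of this step, if one saddle point can be quoted as several numbers?

Let us begin with the drawing: `CC(C)/[CH:8]=[S+:1]/[O-:2].c1csc([CH:6]=[CH2:3])c1>>CC(C)[C@H:8]1[S:1][O:2][C@H:6](c2cccs2)[CH2:3]1`. In the left-hand molecule C8 carries the isopropyl group and one hydrogen, and it is double-bonded to S1. S1 bears the formal positive charge, and O2, bonded to S1, bears the negative one. In its partner C6 carries the thienyl ring, and C3 is the methylene end of the vinyl group.

The step drawn here, read from left to right, is a 1,3-dipolar cycloaddition of a sulfine (a thiocarbonyl oxide) to an alkene.

Now compare the two sides. C8-C3 and O2-C6 are the two bonds that form. C8-S1 drops to a single bond, and C3-C6 drops to a single bond. C8, S1, O2, C6 and C3 make up a five-membered ring in the product, with the isopropyl group on C8 and the thienyl ring on C6.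

From these structures alone one would expect the thienyl ring to activate the alkene toward the dipole. The forecaster reasoned that this activation would ease the transition state. It expected the swap of two pi bonds for two sigma bonds to release energy. The forecaster judged that the weak sulfur-oxygen single bond and the lost conjugation with the thienyl ring would trim that gain.

Your question deserves an answer with its conditions attached: which energy, counted from where, by which method, in which medium. Each of those choices has to be named before a value can mean anything.

Turning to the energies, barriers are counted from the separated molecules; unless something else is named they are given in electronic energy, in the gas phase, at ωB97M-V/def2-TZVP//B3LYP-D3(BJ)/def2-SVP. The transition state computed for this step is the exo one; the endo one lies lower in energy. The calculation arrives at a 17.3 kcal/mol barrier in electronic energy above the separated molecules at ωB97M-V/def2-TZVP//B3LYP-D3(BJ)/def2-SVP in the gas phase. Concerning that climb, the blind forecast of 14.5 kcal/mol for the barrier in electronic energy above the separated molecules at ωB97M-V/def2-TZVP//B3LYP-D3(BJ)/def2-SVP in the gas phase was 2.8 kcal/mol too low.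

How far does the value move with the method? Keep the geometries and change only the method used for the energy.

With the saddle point and the minima on both sides kept as optimised at B3LYP-D3(BJ)/def2-SVP, the barrier in electronic energy above the separated molecules in the gas phase comes to 5.1 kcal/mol at B3LYP-D3(BJ)/def2-SVP, 5.7 kcal/mol at B3LYP-D3(BJ)/6-31G(d), 4.9 kcal/mol at PBE0-D3(BJ)/def2-SVP and 17.3 kcal/mol at ωB97M-V/def2-TZVP. Two of these can be set against the level of the geometry itself. Set against B3LYP-D3(BJ)/def2-SVP, B3LYP-D3(BJ)/6-31G(d)//B3LYP-D3(BJ)/def2-SVP moves the barrier, counted from the separated molecules, by 0.6 kcal/mol, which counts as about the same, both in electronic energy in the gas phase. Set against B3LYP-D3(BJ)/def2-SVP, PBE0-D3(BJ)/def2-SVP//B3LYP-D3(BJ)/def2-SVP moves the barrier, counted from the separated molecules, by 0.2 kcal/mol, which counts as about the same, both in electronic energy in the gas phase.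

Two solvents, each in two continuum models, come last. Going from the gas phase to a conductor-like polarizable continuum model of acetonitrile at B3LYP-D3(BJ)/def2-SVP, in electronic energy, raises the barrier, counted from the separated molecules, by 1.1 kcal/mol. Going from the gas phase to the SMD (solvation model based on density) continuum model of acetonitrile at B3LYP-D3(BJ)/def2-SVP, in electronic energy, raises the barrier, counted from the separated molecules, by 1.1 kcal/mol. Going from the gas phase to a conductor-like polarizable continuum model of toluene at B3LYP-D3(BJ)/def2-SVP, in electronic energy, moves the barrier, counted from the separated molecules, by 0.6 kcal/mol, which counts as about the same. Going from the gas phase to the SMD (solvation model based on density) continuum model of toluene at B3LYP-D3(BJ)/def2-SVP, in electronic energy, raises the barrier, counted from the separated molecules, by 1.2 kcal/mol.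

That leaves the end of the step, the closed ring. The path ends with a reaction energy of -27.1 kcal/mol in electronic energy between the minima at the two ends of the path at ωB97M-V/def2-TZVP//B3LYP-D3(BJ)/def2-SVP in the gas phase. The geometry's own level has a reaction energy of -31.5 kcal/mol in electronic energy between the minima at the two ends of the path at B3LYP-D3(BJ)/def2-SVP in the gas phase. The calculation also holds a reaction energy of -34.4 kcal/mol in electronic energy between the separate, relaxed molecules of the two sides at ωB97M-V/def2-TZVP//B3LYP-D3(BJ)/def2-SVP in the gas phase. The blind forecast of -27.0 kcal/mol for the reaction energy in electronic energy between the separate, relaxed molecules of the two sides at ωB97M-V/def2-TZVP//B3LYP-D3(BJ)/def2-SVP in the gas phase was 7.4 kcal/mol too high.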